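Let us put the step on the board: `COC(=O)[C:4]1=[CH:3][C@@H:2]2[C@@](C)(Cl)C[C@H:1]1[O:9][C:5]2=O>>COC(=O)[C:4]1=[CH:1]C[C@](C)(Cl)[CH:2]=[CH:3]1.O=[C:5]=[O:9]`. Two bonds have to break, C2-C5 and C1-O9. On the carbon side, C2-C3 rises to a double bond, C4-C1 rises to a double bond, and C3-C4 drops to a single bond. In the departing fragment, O9-C5 rises to a double bond. C5 leaves with O9 and its carbonyl oxygen as carbon dioxide. The six-membered ring stays behind with its two carbon-carbon double bonds, the ester group on C4, and the chlorine and the methyl group on their shared carbon.

As drawn, from left to right, this step is a retro-Diels-Alder loss of carbon dioxide from the bicyclic adduct of a 2-pyrone and an alkene.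

How high does the saddle point stand above the reactant? And what does the word barrier cover once we vary the kind of energy and the level?

Let us fix our terms: unless something else is named, an energy here is an electronic energy at ωB97M-V/def2-TZVP on geometries from B3LYP-D3(BJ)/def2-SVP in the gas phase, and a barrier is counted from the reactant at its lowest located minimum. For the saddle point, the calculation gives a barrier in electronic energy above the reactant at its lowest located minimum at ωB97M-V/def2-TZVP//B3LYP-D3(BJ)/def2-SVP in the gas phase that comes to 38.3 kcal/mol.

Now we walk through the kinds of energy at that same saddle point. Next on the board goes a barrier in electronic energy with zero-point energy above the reactant at its lowest located minimum at ωB97M-V/def2-TZVP//B3LYP-D3(BJ)/def2-SVP in the gas phase that comes to 35.6 kcal/mol. Then we write down a barrier in enthalpy above the reactant at its lowest located minimum at ωB97M-V/def2-TZVP//B3LYP-D3(BJ)/def2-SVP in the gas phase that comes to 36.0 kcal/mol. Beside it comes a barrier in free energy (harmonic, 1 atm) above the reactant at its lowest located minimum at ωB97M-V/def2-TZVP//B3LYP-D3(BJ)/def2-SVP in the gas phase that comes to 35.3 kcal/mol.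

The treatment after Grimme gives each vibration an entropy between that of a harmonic oscillator and that of a free rotor, closer to the rotor the softer the vibration, while zero-point energy and enthalpy stay harmonic. With that treatment we have a barrier in free energy (low modes after Grimme, 1 atm) above the reactant at its lowest located minimum at ωB97M-V/def2-TZVP//B3LYP-D3(BJ)/def2-SVP in the gas phase that comes to 35.3 kcal/mol.

Now we switch the standard state. The harmonic treatment gives a barrier in free energy (harmonic, 1 M) above the reactant at its lowest located minimum at ωB97M-V/def2-TZVP//B3LYP-D3(BJ)/def2-SVP in the gas phase that comes to 35.3 kcal/mol. The treatment of the soft vibrations gives a barrier in free energy (low modes after Grimme, 1 M) above the reactant at its lowest located minimum at ωB97M-V/def2-TZVP//B3LYP-D3(BJ)/def2-SVP in the gas phase that comes to 35.3 kcal/mol.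

Next we keep the geometries and change the method. Side by side, the barrier in electronic energy above the reactant at its lowest located minimum in the gas phase, always with the saddle point and the minima on both sides as optimised at B3LYP-D3(BJ)/def2-SVP, comes to 31.9 kcal/mol at B3LYP-D3(BJ)/def2-SVP, 29.6 kcal/mol at B3LYP-D3(BJ)/def2-TZVP, 37.1 kcal/mol at PBE0-D3(BJ)/def2-SVP, 35.5 kcal/mol at PBE0-D3(BJ)/def2-TZVP and 38.3 kcal/mol at ωB97M-V/def2-TZVP. We measure each against the level that made the geometries. Changing only the basis set, set against B3LYP-D3(BJ)/def2-SVP, B3LYP-D3(BJ)/def2-TZVP//B3LYP-D3(BJ)/def2-SVP lowers the barrier, counted from the reactant at its lowest located minimum, by 2.3 kcal/mol, both in electronic energy in the gas phase. Changing only the functional, set against B3LYP-D3(BJ)/def2-SVP, PBE0-D3(BJ)/def2-SVP//B3LYP-D3(BJ)/def2-SVP raises the barrier, counted from the reactant at its lowest located minimum, by 5.2 kcal/mol, both in electronic energy in the gas phase. Changing both, set against B3LYP-D3(BJ)/def2-SVP, PBE0-D3(BJ)/def2-TZVP//B3LYP-D3(BJ)/def2-SVP raises the barrier, counted from the reactant at its lowest located minimum, by 3.6 kcal/mol, both in electronic energy in the gas phase.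

Where does the step lead? The path ends with a -10.5 kcal/mol reaction energy in electronic energy between the minima at the two ends of the path at B3LYP-D3(BJ)/def2-SVP in the gas phase. It also ends with a -7.7 kcal/mol reaction energy in electronic energy between the minima at the two ends of the path at ωB97M-V/def2-TZVP//B3LYP-D3(BJ)/def2-SVP in the gas phase.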